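We begin at the reactant end of the path, and the step as drawn is `Fc1cccc(CC[S@@H+:3][SiH2-:7])c1>>Fc1cccc(CC[S:3][SiH3:7])c1`. As drawn, from left to right, this step is a shift of a hydrogen from sulfur to silicon in the Lewis adduct of a silylene with a single thiol molecule, the second half of the insertion into the S-H bond, computed in the gas phase. Let us read the left side on the board. S3 carries a formal positive charge and three bonds: to the carbon chain, to H3 and to Si7. Si7 carries a formal negative charge and holds two hydrogens besides its bond to S3. The chain is two carbons long and ends at a benzene ring with one fluorine on it.

Now the right side. Both formal charges are gone, S3 has two bonds, and Si7 has four, one of them to the former H3. So Si7-H3 forms and S3-H3 breaks, and H3 is the one atom that changes partner. S3 and Si7 are joined on both sides of the drawing. The hydrogens already on Si7 stay there as drawn, and the chain, the ring and the fluorine are drawn alike on both sides. Our attention therefore belongs on three atoms: S3, Si7 and H3.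

What we want from the calculation is a place on the path, a height, and the state of the two bonds at chosen points. For the energies, unless something else is named, an energy here is an electronic energy at B3LYP-D3(BJ)/def2-SVP in the gas phase and a barrier is counted from the minimum at the reactant end of the path. For the bonds, bond orders are Wiberg bond orders in the IAO basis.

Let us follow H3 along the path. Where does H3 stand between S3 and Si7 at the middle of the stretch in which the bonds change? The point at 50% of the stretch of the path in which the bonds change has an electronic energy at B3LYP-D3(BJ)/def2-SVP in the gas phase of 14.0 kcal/mol above the minimum at the reactant end of the path, with 1.75 Å for Si7-H3 (bond order 0.41), 1.52 Å for S3-H3 (0.57).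

Where does the transition state lie? The transition state comes at 58% of the stretch of the path in which the bonds change. How far have the bond changes come there? Judged by how far the bond changes have come at the transition state, 54% on average (under 40% early, over 60% late), the transition state is central; the per cent of the stretch says where it lies on the way, which is another measure.

How high is the transition state? The calculation gives a 14.2 kcal/mol barrier at B3LYP-D3(BJ)/def2-SVP in the gas phase, in electronic energy, above the minimum at the reactant end of the path. Beside it stands an 18.1 kcal/mol barrier at ωB97M-V/def2-TZVP//B3LYP-D3(BJ)/def2-SVP in the gas phase, in electronic energy, above the minimum at the reactant end of the path. The path has a single stage.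

Past the transition state, we return to H3 and look again at Si7-H3 and S3-H3. The point at 97% of the stretch of the path in which the bonds change has an electronic energy at B3LYP-D3(BJ)/def2-SVP in the gas phase of 5.7 kcal/mol above the minimum at the reactant end of the path, with 1.50 Å for Si7-H3 (bond order 0.88), 2.04 Å for S3-H3 (0.10). The point at 97% of that stretch is not the path's end: its energy stands 51.3 kcal/mol above the minimum at the product end of the path. The step carries a reaction energy of -45.6 kcal/mol at B3LYP-D3(BJ)/def2-SVP in the gas phase, in electronic energy, between the minima at the two ends of the path.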